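In `O=C(C(F)(F)F)[C:9]#[N+:2][S-:3]` the atoms C9, N2 and S3 form a chain: C9 is triple-bonded to N2, N2 is singly bonded to S3, and the formal charges stand as plus on N2 and minus on S3. C9, the carbon end of that chain, bears a trifluoroacetyl group, so a ketone carbonyl stands directly on it, and that carbonyl carbon in turn carries a trifluoromethyl group. S3, the other end, is terminal and bears no substituent. In `CC/[CH:8]=[CH:5]/C=O` C8 and C5 are joined by a double bond drawn trans, and each bears one hydrogen. C8 carries an ethyl group and C5 a formyl group, whose carbonyl is conjugated with the C8-C5 double bond. The reaction as drawn is `O=C(C(F)(F)F)[C:9]#[N+:2][S-:3].CC/[CH:8]=[CH:5]/C=O>>CC[C@H:8]1[C:9](C(=O)C(F)(F)F)=[N:2][S:3][C@@H:5]1C=O`. As drawn, from left to right, this step is a 1,3-dipolar cycloaddition of a nitrile sulfide to an alkene. Two bonds form, and they join the ends of the chain to the two alkene carbons: C9-C8 forms at the ethyl-bearing carbon, and S3-C5 forms at the formyl-bearing carbon. In the same step the C8-C5 double bond drops to a single bond, and the C9-N2 triple bond becomes a double bond. The two carbonyl groups, the ethyl group and the trifluoromethyl group take no part in these bond changes as drawn. New in `CC[C@H:8]1[C:9](C(=O)C(F)(F)F)=[N:2][S:3][C@@H:5]1C=O` is a five-membered ring of C8, C9, N2, S3 and C5, with its one double bond between C9 and N2 and with no formal charges left. C9 bears the trifluoroacetyl group outside the ring, C8 the ethyl group and a hydrogen, and C5 the formyl group and a hydrogen; C8 and C5 are drawn as stereocentres. The geometries come from B3LYP-D3(BJ)/def2-SVP; the barriers, electronic energies in the gas phase, count from the complex of the two partners. The two molecules first bind to a complex that lies 9.4 kcal/mol below them at B3LYP-D3(BJ)/def2-SVP; the saddle point lies above that complex and 0.9 kcal/mol below the separated molecules: hence the barriers here count from the complex. The depth of the complex is no sharp number here: in a double-zeta basis close partners borrow each other's basis functions, and that lowers both the complex and the transition state by a few kcal/mol against the separated molecules. +1.8 kcal/mol: by so much this step's barrier moves from B3LYP-D3(BJ)/def2-SVP, 8.5 kcal/mol, to ωB97M-V/def2-TZVP, 10.3 kcal/mol. For that change the class's median is +2.8 kcal/mol over 667 steps computed alike; eight of ten lie between +1.7 kcal/mol and +4.0 kcal/mol; this step lies inside that span. What to allow for on a next step of this class computed alike: 1.2 kcal/mol around the barrier at B3LYP-D3(BJ)/def2-SVP with the class's median added, as in eight of ten or more of these steps. On this step itself 8.5 kcal/mol with the median added gives 11.3 kcal/mol, 1.0 kcal/mol from the 10.3 kcal/mol at ωB97M-V/def2-TZVP: within that allowance; without the median added the miss is 1.8 kcal/mol; this step is one of the 667 steps counted.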